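How far does the barrier of one reaction step differ from one level of theory to another?

Let us begin with the structures. The reactant `COC(=O)c1cccc(-[n:6]2[n:5][c:2](C)[o:7][c:1]2=O)c1` holds a five-membered ring made of C1, O7, C2, N5 and N6. C1 carries the carbonyl oxygen, C2 carries a methyl group, and N6 carries the benzene ring with its ester group. N5 has no substituent. The step as drawn is `COC(=O)c1cccc(-[n:6]2[n:5][c:2](C)[o:7][c:1]2=O)c1>>COC(=O)c1cccc([N-:6][N+:5]#[C:2]C)c1.O=[C:1]=[O:7]`.

Now read across the arrow. Two bonds break, C2-O7 and N6-C1. C1 and O7 stay joined and leave as carbon dioxide, and C1-O7 rises to a double bond. C2-N5 is drawn double in the ring and triple in `CC#[N+][N-]c1cccc(C(=O)OC)c1`. The step drawn here, read from left to right, is a loss of carbon dioxide from a 1,3,4-oxadiazol-2(3H)-one to a nitrile imine.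

The saddle point and the minima on both sides were optimised at B3LYP-D3(BJ)/def2-SVP, and every other level here is a single point on those geometries. Three questions are open. How high is the saddle point above the reactant? How much energy separates the two sides? And how far do those numbers differ from level to level?

Unless something else is named, an energy here is an electronic energy at B3LYP-D3(BJ)/def2-SVP in the gas phase, and a barrier is counted from the reactant at its lowest located minimum. For the saddle point, the geometry's own level gives a barrier in electronic energy above the reactant at its lowest located minimum at B3LYP-D3(BJ)/def2-SVP in the gas phase that comes to 53.4 kcal/mol. The two sides of the arrow are separated by a reaction energy of 43.8 kcal/mol in electronic energy between the separate, relaxed molecules of the two sides at B3LYP-D3(BJ)/def2-SVP in the gas phase.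

The next level keeps the basis set and swaps the functional: PBE0-D3(BJ)/def2-SVP. What does the saddle point come to there? This single point places it at a barrier in electronic energy above the reactant at its lowest located minimum at PBE0-D3(BJ)/def2-SVP//B3LYP-D3(BJ)/def2-SVP in the gas phase that comes to 59.2 kcal/mol. Going from B3LYP-D3(BJ)/def2-SVP to PBE0-D3(BJ)/def2-SVP//B3LYP-D3(BJ)/def2-SVP, in electronic energy in the gas phase, raises the barrier, counted from the reactant at its lowest located minimum, by 5.9 kcal/mol. For the two sides of the arrow, the calculation has a reaction energy of 51.3 kcal/mol in electronic energy between the separate, relaxed molecules of the two sides at PBE0-D3(BJ)/def2-SVP//B3LYP-D3(BJ)/def2-SVP in the gas phase.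

The two remaining levels share a second basis set, M06-2X/6-311+G(d,p) and ωB97X-D/6-311+G(d,p). Take the Minnesota functional's level to begin with. Its single point yields a barrier in electronic energy above the reactant at its lowest located minimum at M06-2X/6-311+G(d,p)//B3LYP-D3(BJ)/def2-SVP in the gas phase that comes to 57.0 kcal/mol. Going from B3LYP-D3(BJ)/def2-SVP to M06-2X/6-311+G(d,p)//B3LYP-D3(BJ)/def2-SVP, in electronic energy in the gas phase, raises the barrier, counted from the reactant at its lowest located minimum, by 3.7 kcal/mol. The two sides of the arrow stand apart by a reaction energy of 45.4 kcal/mol in electronic energy between the separate, relaxed molecules of the two sides at M06-2X/6-311+G(d,p)//B3LYP-D3(BJ)/def2-SVP in the gas phase.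

That leaves one level. What does it give for the same two questions? Its single point yields a barrier in electronic energy above the reactant at its lowest located minimum at ωB97X-D/6-311+G(d,p)//B3LYP-D3(BJ)/def2-SVP in the gas phase that comes to 56.6 kcal/mol. Going from B3LYP-D3(BJ)/def2-SVP to ωB97X-D/6-311+G(d,p)//B3LYP-D3(BJ)/def2-SVP, in electronic energy in the gas phase, raises the barrier, counted from the reactant at its lowest located minimum, by 3.3 kcal/mol. The two sides of the arrow come out with a reaction energy of 44.0 kcal/mol in electronic energy between the separate, relaxed molecules of the two sides at ωB97X-D/6-311+G(d,p)//B3LYP-D3(BJ)/def2-SVP in the gas phase.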